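Ethoxycarbonyl member: `CCOC(=O)[C:4]1=[CH:6][CH2:3][S:8](=O)(=O)[CH2:5][CH:2]=[C:10]1C>>CCOC(=O)/[C:4]([CH:6]=[CH2:3])=[C:10](\C)[CH:2]=[CH2:5].O=[S:8]=O`. Propanoyl member: `CCC(=O)[C:4]1=[CH:6][CH2:3][S:8](=O)(=O)[CH2:5][CH:2]=[C:10]1C>>CCC(=O)/[C:4]([CH:6]=[CH2:3])=[C:10](\C)[CH:2]=[CH2:5].O=[S:8]=O`. As drawn, from left to right, either reaction is a cheletropic loss of sulfur dioxide from a 2,7-dihydrothiepine 1,1-dioxide to a hexa-1,3,5-triene whose middle double bond is cis along the chain.

What stays the same in both: a seven-membered ring with one sulfur bearing two oxygens and two double bonds in its carbon stretch. Going round the ring by the labels, S8 is bonded to the methylene carbons C3 and C5, C3 is joined to C6, C6 is double-bonded to C4, C4 is singly bonded to C10, C10 is double-bonded to C2, and C2 is joined to C5. C10 carries a methyl group. In both reactions two bonds break, C3-S8 and C5-S8, and no pair of previously unbonded atoms becomes bonded. Along the carbon chain, C3-C6 rises to a double bond, C6-C4 drops to a single bond, C4-C10 rises to a double bond, C10-C2 drops to a single bond, and C2-C5 rises to a double bond.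

The one change is the group on C4: the ethoxycarbonyl member has an ethoxycarbonyl group there, the propanoyl member a propanoyl group, each attached through its carbonyl carbon. C4 neither loses nor gains a neighbour; it sits two bonds from C3 and three from C5, on neither breaking bond. Each reaction gives sulfur dioxide, which holds S8 and its two oxygens, and an open-chain triene with methylene ends at C3 and C5, the methyl group on C10 and the varied group still on C4.

The geometries come from B3LYP-D3(BJ)/def2-SVP for both levels; two barriers that lie 1.0 kcal/mol or less apart count as too close to call; the two barriers have the same kind of zero: the reactant at its lowest located minimum; every barrier below is an electronic energy in the gas phase. At B3LYP-D3(BJ)/def2-SVP the barrier is 22.6 kcal/mol for the ethoxycarbonyl member and 24.3 kcal/mol for the propanoyl member; the ethoxycarbonyl member's is the lower by 1.7 kcal/mol. For the ethoxycarbonyl member the barrier at B3LYP-D3(BJ)/def2-TZVP is 27.9 kcal/mol, for the propanoyl member it is 29.0 kcal/mol; the gap is 1.1 kcal/mol, and the lower barrier is the ethoxycarbonyl member's. Going from B3LYP-D3(BJ)/def2-SVP to B3LYP-D3(BJ)/def2-TZVP, the barrier of the ethoxycarbonyl member moves by +5.3 kcal/mol, that of the propanoyl member by +4.7 kcal/mol; taken as the propanoyl member's barrier less the ethoxycarbonyl member's, the gap is +1.7 kcal/mol at B3LYP-D3(BJ)/def2-SVP and +1.1 kcal/mol at B3LYP-D3(BJ)/def2-TZVP, a move of 0.6 kcal/mol. Over 128 counted pairs, made of 92 reactions of this class, barriers move by 4.9 kcal/mol in the median, gaps by 0.2 kcal/mol, each taken without its sign; in eight of ten pairs the gap moves by 0.6 kcal/mol at most; 67 of the pairs have a gap that is called at B3LYP-D3(BJ)/def2-SVP: at B3LYP-D3(BJ)/def2-TZVP the order is kept in 60 of these, turned round in none and too close to call in 7; this pair is one of those counted. For a further pair of this class, the estimate of the gap at B3LYP-D3(BJ)/def2-TZVP is the gap at B3LYP-D3(BJ)/def2-SVP, to within 0.6 kcal/mol in eight cases of ten; a single barrier is another matter: its median move, 4.9 kcal/mol, is at least twice the gap's, 0.2 kcal/mol; these numbers leave aside how near either level comes to the truth. This pair's own move of the gap, 0.6 kcal/mol, lies within the 0.6 kcal/mol that covers eight cases of ten; and the order stands: the lower barrier is the ethoxycarbonyl member's at B3LYP-D3(BJ)/def2-SVP and at B3LYP-D3(BJ)/def2-TZVP.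

How often such an estimate holds was counted on some computed cases of the class; for further cases it may hold less often.

Outside that comparison, on the same geometries, the more reliable ωB97M-V/def2-TZVP gives barriers of 39.8 kcal/mol for the ethoxycarbonyl member and 41.4 kcal/mol for the propanoyl member.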